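`Fc1ccccc1[C:7]#[N+:8][S-:4].C[CH:3]=[CH2:2]>>C[C@H:3]1[S:4][N:8]=[C:7](c2ccccc2F)[CH2:2]1`

`COC(=O)C[C:7]#[N+:8][S-:4].C[CH:3]=[CH2:2]>>COC(=O)C[C:7]1=[N:8][S:4][C@H:3](C)[CH2:2]1`

Read from left to right, both reactions drawn here are of one class: each is a 1,3-dipolar cycloaddition of a nitrile sulfide to an alkene.

The 2-fluorophenyl member and the (methoxycarbonyl)methyl member share one alkene partner, propene, and one reacting chain of three atoms. In the alkene, C2 is the terminal methylene end and C3 is the carbon that carries the methyl group; a double bond joins the two. In the nitrile sulfide, C7 is triple-bonded to N8, which carries a formal positive charge, and N8 is bonded to S4, which carries a formal negative charge. Two bonds form in each reaction: C7-C2 and S4-C3. No bond breaks; the C2-C3 double bond drops to a single bond, and the C7-N8 triple bond becomes a double bond. The one group that is changed stands on C7, an atom that gains a bond. In the 2-fluorophenyl member, C7 carries a benzene ring with fluorine on the ring carbon next to the point of attachment. In the (methoxycarbonyl)methyl member, C7 carries a methylene group bearing a methyl ester. Each product is a five-membered ring of S4, N8, C7, C2 and C3, with the changed group on C7 and the methyl group on C3, a stereocentre as drawn.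

The level B3LYP-D3(BJ)/def2-SVP and the gas phase apply to every barrier here; the geometries come from B3LYP-D3(BJ)/def2-SVP for both kinds of energy, the harmonic frequencies from the same level; at 1.0 kcal/mol or less a gap counts as too close to call; both members' barriers are counted from the separated molecules; for the free energies every molecule counts as an ideal gas at 1 atm and 298.15 K; at the saddle point the two molecules move as one: of two molecules' translation and rotation only one molecule's is left, and the free energy counts that loss where the electronic energy does not. The barriers in electronic energy are 5.4 kcal/mol for the 2-fluorophenyl member and 4.7 kcal/mol for the (methoxycarbonyl)methyl member; the gap, 0.7 kcal/mol, is too close to call. In free energy the calculation gives 18.4 kcal/mol for the 2-fluorophenyl member and 17.3 kcal/mol for the (methoxycarbonyl)methyl member; between the two lies a gap of 1.1 kcal/mol, the (methoxycarbonyl)methyl member being the lower. With the change of the kind of energy the 2-fluorophenyl member's barrier moves by +13.0 kcal/mol and the (methoxycarbonyl)methyl member's by +12.6 kcal/mol; the (methoxycarbonyl)methyl member's barrier less the 2-fluorophenyl member's makes a gap of -0.7 kcal/mol before the change and of -1.1 kcal/mol after, a move of 0.4 kcal/mol. Across 522 counted pairs of 364 reactions in this class, a gap moves by 0.5 kcal/mol in the median where a barrier moves by 13.0 kcal/mol (sizes alone), and by 1.0 kcal/mol or less in eight pairs of ten; among the 284 pairs with a called gap in electronic energy the order is the same in free energy for 229, the other way round for 1 and too close to call for 54; this pair is among those counted. As for a further pair of this class, what the gap is in electronic energy serves as the estimate in free energy, and eight of ten stay within 1.0 kcal/mol of that; a barrier by itself moves by 13.0 kcal/mol in the median, at least twice as far as a gap (0.5 kcal/mol); how true the harmonic treatment is lies outside these numbers. For this pair the gap's move is 0.4 kcal/mol: within the 1.0 kcal/mol that covers eight cases of ten; in electronic energy the two are too close to call; in free energy the (methoxycarbonyl)methyl member has the lower barrier.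

How often such an estimate holds was counted on some computed cases of the class; for further cases it may hold less often.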